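The bonds to be made and broken carry their atom labels in `C[C@@H:9]1[C:1](=O)[CH:5]=[C:6]1c1ccco1>>C/[CH:9]=[C:6](\c1ccco1)[CH:5]=[C:1]=O`. The step drawn here, read from left to right, is an electrocyclic ring opening of a cyclobutenone to a vinylketene. C1-C9 breaks, and no new connection between two atoms forms. Along the chain of C9, C6, C5 and C1 the multiple bonds are rewritten: C5-C6 drops to a single bond, while C6-C9 and C1-C5 each rise to a double bond. The reactant, `C[C@@H:9]1[C:1](=O)[CH:5]=[C:6]1c1ccco1`, is a four-membered carbocycle with a ketone carbonyl, one ring double bond and one saturated ring carbon. C1 is the carbonyl carbon, bonded to C5 and C9. C5 carries one hydrogen. C6 carries the furan ring, attached through the furan carbon next to the ring oxygen. C9 carries a methyl group and one hydrogen and is a stereocentre as drawn. The product, `C/[CH:9]=[C:6](/[CH:5]=[C:1]=O)c1ccco1`, is an open chain. C1 is the central carbon of a ketene, double-bonded to oxygen and to C5. C5 is joined by its single bond to C6, one end of an alkene whose other end is C9. As drawn, the methyl group on C9 and the furan ring on C6 stand on the same side of the C6-C9 double bond. Each reaction energy is taken between the minima at the two ends of the path; one set of geometries, optimised at B3LYP-D3(BJ)/def2-SVP, serves both levels; the energies are electronic, in the gas phase. This step's reaction energy is 2.3 kcal/mol at B3LYP-D3(BJ)/def2-SVP and 3.2 kcal/mol at ωB97M-V/def2-TZVP: a shift of +0.9 kcal/mol. For this class (127 counted steps), the median shift is +3.3 kcal/mol and eight of ten fall between +1.9 kcal/mol and +5.0 kcal/mol; among those counted, this step lies under that span. On a further step of the class, add 3.3 kcal/mol to its reaction energy at B3LYP-D3(BJ)/def2-SVP to estimate the one at ωB97M-V/def2-TZVP, with a margin of 1.7 kcal/mol (how far the span above reaches from its median); such a margin covers the move from one level to the other and says nothing of the error left at the second. Applied to this step, the rule turns 2.3 kcal/mol into 5.6 kcal/mol (plus 3.3 kcal/mol); the value computed at ωB97M-V/def2-TZVP is 3.2 kcal/mol; 2.4 kcal/mol apart, outside the margin.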